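In `FC(F)(F)[C:5]([CH:3]=[CH2:2])=[O:8].C1CO[CH:1]=[CH:6]C1>>FC(F)(F)[C:5]1=[CH:3][CH2:2][C@H:6]2CCCO[C@H:1]2[O:8]1` the bonds to be made are C2-C6 and O8-C1, and no pair of atoms loses its bond outright. As drawn, from left to right, this step is a hetero-Diels-Alder reaction of a heterodiene with an alkene. The heterodiene is a vinyl ketone: the chain C2, C3, C5, O8 runs from a methylene end through a carbon with one hydrogen to the carbonyl carbon C5, which also bears the trifluoromethyl group, and on to the carbonyl oxygen O8. The alkene is dihydropyran, a six-membered ring with one oxygen and three methylene groups; C1 and C6 are its two alkene carbons, each with one hydrogen. C1 bears the ring oxygen and C6 a ring methylene. C2-C3, C5-O8 and C6-C1 each drop to a single bond, and C3-C5 rises to a double bond. At the saddle point the reacting atoms form a ring of six atoms, in the exo arrangement. The product has a new six-membered ring, which shares C6-C1 with the old ring; C1 now bears the ring oxygen and O8, C6 bears C2, and both are stereocentres as drawn. In this class two molecules meet at the saddle point; level, geometries and harmonic frequencies: B3LYP-D3(BJ)/def2-SVP, gas phase; both barriers count from the separated molecules. The energy that vibrations keep at absolute zero, the zero-point energy, differs between starting point and saddle point: that difference is added to the electronic barrier. This step's barrier is 10.8 kcal/mol in electronic energy and 12.5 kcal/mol with zero-point energy: a correction of +1.7 kcal/mol. +1.7 kcal/mol is the median correction over 153 of the class's steps, and +1.4 kcal/mol to +2.0 kcal/mol holds four in five of them; the step told here lies inside that range. Adding 1.7 kcal/mol to the electronic barrier of each of these steps gave the one with zero-point energy to within 0.3 kcal/mol in at least four cases in five: the margin to keep. Here: 12.5 kcal/mol by the sum, 12.5 kcal/mol by the calculation: 0.0 kcal/mol apart, inside the margin.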